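`[H]/[N:5]=[C:6](\N)N/[C:1](N)=[CH:4]/N>>N[C@:6]12N[C@@:1]1(N)[C@H:4](N)[NH:5]2` Of the two new bonds that the drawing asks for, the carbon-carbon bond between the guanidine carbon and the amino-bearing alkene carbon, and the carbon-nitrogen bond between the imine nitrogen and the other alkene carbon, which has come furthest at the transition state? The reactant `[H]/[N:5]=[C:6](\N)N/[C:1](N)=[CH:4]/N` is an open chain in which a guanidine unit is joined through its bridging nitrogen to a diamino-substituted alkene; the product `N[C@:6]12N[C@@:1]1(N)[C@H:4](N)[NH:5]2` is a bicycle of a three-membered and a four-membered ring that share one carbon-carbon bond. Two bonds form: C6-C1 and C4-N5.

In the order reactant end of the path, transition state, product end, the bonds that change have these Wiberg orders (IAO basis, at B3LYP-D3(BJ)/def2-SVP): C6-C1 0.00, 0.65, 0.86; C4-N5 0.01, 0.31, 0.94; C1-C4 1.70, 1.12, 0.94; C6-N5 1.72, 1.25, 1.00. C6-C1 is the bond shared by both rings of the product, whereas C4-N5 closes only the four-membered ring; of the bonds that form or break, C6-C1, which forms, has come furthest at the transition state, 75% of its change in bond order, and C4-N5, which forms, least, 32%. The synchronicity at the transition state is 0.60: it is counted only over the bonds that form or break (C6-C1 and C4-N5), not over those that only change their order, and 1 would mean that all of them have gone through the same share of their change in bond order.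

The IAO charges on the labelled atoms, at B3LYP-D3(BJ)/def2-SVP, in e, again at the reactant end of the path, the transition state and the product end: C1 0.09, 0.09, 0.14; C4 -0.07, 0.09, 0.09; N5 -0.57, -0.71, -0.45; C6 0.35, 0.34, 0.30. N5 is the imine nitrogen of the guanidine unit, which bears one hydrogen on both sides of the drawing, and at the transition state N5 is more negative than at the reactant end of the path, by 0.14 e, and than at the product end, by 0.26 e. C4 is the terminal alkene carbon, bonded to one hydrogen and one amino group, and on the way to the transition state C4 has become more positive by 0.16 e: the largest such shift among the labelled atoms. Added up over the changing bonds that end at one atom, the Wiberg orders at the reactant end of the path, at the transition state and at the product end come to: N5 (C4-N5 and C6-N5): 1.73, 1.56, 1.94, lowest at the transition state; C4 (C4-N5 and C1-C4): 1.71, 1.43, 1.88, lowest at the transition state. Where a labelled atom with two or more changing bonds is more negative at the transition state than at either end of the path, the sum of these bonds' orders is lowest at the transition state, by 0.10 or more against both ends, in 95 of every 100 such atoms in the steps computed for this set as this one was, neither lowest nor highest by that much in 5, and highest in 0; N5 belongs to the 95 with the lowest sum at the transition state. For the closure through the four-membered ring of reacting atoms C1, C4, N5 and C6, the calculation gives a 64.4 kcal/mol barrier in electronic energy above the minimum at the reactant end of the path at ωB97M-V/def2-TZVP//B3LYP-D3(BJ)/def2-SVP in the gas phase.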